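I start at the reactant end of the path, with `C[C:3](=[CH2:8])[O:1][CH2:6][C:5]#[C:7]c1ccccc1Cl`. I read it atom by atom. O1 is bonded to C3 and to C6. C3 carries a methyl group and is double-bonded to the methylene end C8. C6 is a methylene carbon joined to C5. C5 is triple-bonded to C7, and C7 carries the benzene ring, with its chlorine on the carbon next to the point of attachment. So C8, C3, O1, C6, C5 and C7 are linked in a row, and C8 and C7 are the two ends of that row.

Now the whole change as drawn: `C[C:3](=[CH2:8])[O:1][CH2:6][C:5]#[C:7]c1ccccc1Cl>>C[C:3]([CH2:8][C:7](c1ccccc1Cl)=[C:5]=[CH2:6])=[O:1]`. The step drawn here, read from left to right, is a propargyl Claisen-type [3,3]-sigmatropic rearrangement to an allene.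

I compare the two sides label by label. C8-C7 forms; it is the new bond. O1-C6 breaks. C3-O1 rises to a double bond, and C8-C3 drops to a single bond. C5-C7 goes from triple to double as drawn, and C6-C5 rises to a double bond. So on the right-hand side C7 holds the ring and C8, C5 stands between two double bonds, and C6 is the methylene end. C8 is now a methylene link to the carbonyl carbon C3, which keeps its methyl group. At the transition state the reacting atoms form a ring of six atoms.

That is my map. I will watch two bonds, C8-C7 and O1-C6. Now I fix my terms. Unless something else is named, an energy here is an electronic energy at B3LYP-D3(BJ)/def2-SVP in the gas phase and a barrier is counted from the minimum at the reactant end of the path. For the bonds, by bond order is meant the Wiberg bond order in the IAO basis.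

Where do C8-C7 and O1-C6 stand at a point on the way up? At 23% of the stretch of the path in which the bonds change, the electronic energy at B3LYP-D3(BJ)/def2-SVP in the gas phase is 20.2 kcal/mol above the minimum at the reactant end of the path, with C8-C7 at 2.38 Å (bond order 0.15), O1-C6 at 1.64 Å (0.73).

Where does the transition state lie? The transition state lies at 40% of the stretch of the path in which the bonds change.

How high is it? The climb comes out as a barrier of 24.6 kcal/mol above the minimum at the reactant end of the path, in electronic energy at B3LYP-D3(BJ)/def2-SVP in the gas phase. Beside it stands a barrier of 29.2 kcal/mol above the minimum at the reactant end of the path, in electronic energy at ωB97M-V/def2-TZVP//B3LYP-D3(BJ)/def2-SVP in the gas phase.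

Is that saddle point early, central or late? At the transition state the two forming and breaking bonds stand, on average, at 41% of their change in bond order; under 40% counts as early and over 60% as late, so it is central; the per cent of the stretch measures something else, the place on the way. Along the path the bonds change in one stage.

I go on along the path and look at C8 and C7 again, then at O1 and C6. At 52% of the stretch of the path in which the bonds change, the electronic energy at B3LYP-D3(BJ)/def2-SVP in the gas phase is 22.3 kcal/mol above the minimum at the reactant end of the path, with C8-C7 at 2.10 Å (bond order 0.48), O1-C6 at 1.97 Å (0.31). The point at 52% of that stretch is not the path's end: its energy stands 45.6 kcal/mol above the minimum at the product end of the path. The step as drawn carries a reaction energy of -23.3 kcal/mol between the minima at the two ends of the path, in electronic energy at B3LYP-D3(BJ)/def2-SVP in the gas phase.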